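Student: Two reactions that share no molecule: what becomes of each barrier on the way from the electronic energy to the free energy?

Tutor: Bonds come before energies. The first reaction as drawn is `C=[C:6](C)[C:8](=[O:12])/[C:4](C)=N\O>>[O+:12]#[C-:8].C=[C:6](C)/[C:4](C)=N\O`. One bond forms and two bonds break. C4-C6 forms. C8-C4 breaks, and C8-C6 breaks in the same step. A further bond to watch is C8-O12, drawn as a double bond on the left and as a triple bond on the right.

Now the molecule itself. The reactant `C=[C:6](C)[C:8](=[O:12])/[C:4](C)=N\O` is an open chain. C8 is a ketone carbon with O12 as its oxygen, and it stands between two carbon atoms. On one side is C6, an alkene carbon that carries a methyl group and is doubly bonded to a terminal methylene group. On the other side is C4, which carries a methyl group of its own and is doubly bonded to a nitrogen. That nitrogen bears a hydroxyl group, which makes this end of the chain an oxime. C8 and O12 leave the chain as carbon monoxide, `[C-]#[O+]`, and the two former neighbours, C6 and C4, are joined directly. What remains is `C=C(C)/C(C)=N\O`. In it the alkene and the carbon-nitrogen double bond, once kept apart by the ketone, stand next to each other. The methyl groups, the methylene end and the hydroxyl group on nitrogen are unchanged. At the transition state three of the four labelled atoms form a ring, and a bond that changes lies outside that ring.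

The second reaction as drawn is `N[c:10]1[cH:11][c:7](O)[nH][cH:5]1>>N[C:10]1=[CH:11][C@:7]2(O)N[C@H:5]12`. Here C7-C5 forms, and it is the one new bond. Nothing is cut in this reaction. Three ring bonds change their order in the drawing. C7-C11 drops to a single bond. C10-C11 rises to a double bond. C10-C5 drops to a single bond.

The reactant `N[c:10]1[cH:5][nH][c:7](O)[cH:11]1` is a five-membered ring of four carbon atoms and one nitrogen that bears a hydrogen. C7 carries a hydroxyl group and C10 an amino group, while C11 and C5 each carry a hydrogen. C7 and C5 are the two carbon atoms beside the ring nitrogen. In the reactant they are linked through that nitrogen on one side and through C11 and C10 on the other. The new bond runs across the ring and divides it. The product `N[C:10]1=[CH:11][C@:7]2(O)N[C@H:5]12` holds two small rings that share the new bond: a three-membered ring with the nitrogen in it, and a four-membered ring of carbon atoms with one double bond. C7 and C5 are drawn as stereocentres in the product. Every atom of the reactant is still in that one molecule.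

Set the drawings side by side. In both reactions the bonds that form or break join carbon to carbon, and each reaction makes one such bond. Both molecules hold nitrogen and a hydroxyl group. The differences are many. One reactant is a chain and the other a ring. One hydroxyl group sits on nitrogen and the other on carbon. One molecule has a ketone and gives it up as carbon monoxide, and the other has an amino group and keeps it. On the count of molecules and on hydrogen, the first reaction's one reactant molecule ends as two molecules, the second reaction's stays one; in neither is a hydrogen among the atoms whose bonds form or break.

Now the energies can come in. Each barrier is counted from the minimum at the reactant end of the path; all stand at ωB97M-V/def2-TZVP on geometries from B3LYP-D3(BJ)/def2-SVP in the gas phase. Temperature 298.15 K; zero-point and thermal terms from the frequencies at B3LYP-D3(BJ)/def2-SVP.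

The first reaction's barrier in kcal/mol: electronic energy 79.7; with zero-point energy 76.5; enthalpy 76.8; free energy (harmonic, 1 atm) 76.5; free energy (low modes after Grimme, 1 M) 76.3. For the second reaction, in kcal/mol: 81.0 in electronic energy, 78.8 with zero-point energy, 78.6 as an enthalpy, 79.0 as a free energy (harmonic, 1 atm), 79.0 as a free energy (low modes after Grimme, 1 M).

What does the zero-point energy do to each barrier? In the calculation, adding zero-point energy moves the first reaction's barrier by -3.2 kcal/mol and the second reaction's by -2.2 kcal/mol: the first reaction's step is the lower by 1.0 kcal/mol. For the step that comes behind the enthalpy, going from enthalpy to free energy (harmonic, 1 atm) moves the first reaction's barrier by -0.3 kcal/mol and the second's by +0.4 kcal/mol: about the same step in both.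

Where do the two zero-point steps sit among other computed reactions of their own kind? Among the 1,588 computed reactions in which one molecule ends as more the zero-point step has a median of -4.2 kcal/mol and its first and last tenth at -6.1 kcal/mol and -2.3 kcal/mol: the first reaction's, -3.2 kcal/mol, lies between these two tenths. The second reaction's zero-point step, -2.2 kcal/mol, lies between the first and the last tenth of the 5,363 computed reactions in which one molecule stays one: median -2.2 kcal/mol, first and last tenth -3.9 kcal/mol and -0.9 kcal/mol.

The fifth kind of energy changes the standard state. From 1 atm to 1 M neither free-energy barrier moves: in each reaction one species becomes one saddle point.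

How do the two barriers stand to each other at the two ends of the sequence? The computed answer is that the second reaction's barrier is the higher in both: by 1.3 kcal/mol in electronic energy and by 2.7 kcal/mol in free energy (low modes after Grimme, 1 M), a gap wider by 1.4 kcal/mol. As in 66 of 100 pairs of this kind, the reaction whose molecule ends as more has the lower zero-point step.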